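On seeing the two structures, the forecaster thought of a dipole meeting an alkyne, with the two ends of each closing a ring in a single event. What has to be known before that thought can be weighed is who is who: partner A is `COC(=O)[C:5](C#N)=[N+:1]=[N-:4]`, which bears N1, N4 and C5, and partner B is `[CH:8]#[C:7]C1CC1`, which bears C7 and C8. As drawn, C5 carries an ester group and a cyano group, and C7 carries a cyclopropyl ring, while C8 is the end of the alkyne that bears a hydrogen. Two new bonds are needed: C5-C8 forms and N4-C7 forms, and the product is a five-membered ring.

The forecaster reasoned that the ester and cyano groups should leave the dipole poor in electrons, and mistook C5 for its electrophilic end, which in a diazo compound is normally the terminal nitrogen, here N4. It reasoned that the cyclopropyl group would support positive character on C7, so that C8 should be the nucleophilic end of the alkyne. From this the forecaster expected electron density to flow from the alkyne into the dipole through the contact between C5 and C8. The carbon-carbon contact was therefore expected to be the tighter of the two at the saddle point, and the carbon-nitrogen contact was expected to stay clearly longer. On the energy, the forecaster argued that this pairing of partners should ease the climb, but that alkynes would remain reluctant and that joining two molecules into one should cost entropy. With both contacts still long and the alkyne expected to be only slightly bent, the forecaster pictured a transition state that would come early.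

What does a sceptic need in order to test this? To begin with, whether there is one saddle point at all. In the calculation, the path runs in one stage, and the saddle point has a single imaginary frequency of 469i cm-1; its reacting atoms form a ring of five atoms.

How long is the carbon-carbon contact there? The optimised structure has C5-C8 at 2.23 Å at the transition state. The forecast of 2.15 Å for C5-C8 came out 0.08 Å too short, which counts as a hit. And the contact to nitrogen? The same structure shows N4-C7 at 2.19 Å. For this second distance, the forecast of 2.50 Å for N4-C7 came out 0.31 Å too long.

Distances alone do not say how much bonding has developed, and a measure must be fixed for that: by bond order is meant the Wiberg bond order in the IAO basis, by charge the IAO charge, at B3LYP-D3(BJ)/def2-SVP. By that measure, the bond order of C5-C8 at the transition state, 0.30, and that of N4-C7, 0.31, are about the same. How far along its own change is each of them? C5-C8 stands at 30% of its change in bond order at the transition state, and N4-C7 stands at 29% of its change in bond order. The computed structure also carries a synchronicity of 0.99 at the transition state. As to where on the path the saddle point lies, the blind forecast that the transition state would be early holds: the saddle point is early.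

Which way do the frontier orbitals point? For the two possible pairings, the gap from the HOMO of partner A to the LUMO of partner B at B3LYP-D3(BJ)/def2-SVP, 8.3 eV, is larger than the gap from the HOMO of partner B to the LUMO of partner A at B3LYP-D3(BJ)/def2-SVP, 3.9 eV. How much charge has passed between the molecules at the saddle point? The analysis leaves a net charge of -0.02 e on partner A at the transition state and a net charge of 0.02 e on partner B at the transition state.

What remains is the height of the climb, and a convention has to be settled before any energy is named: energies are given in free energy (low modes after Grimme, 1 atm) at ωB97M-V/def2-TZVP//B3LYP-D3(BJ)/def2-SVP in the gas phase, unless something else is named, and a barrier is counted from the separated molecules. What does it cost to bend each molecule into shape? Here the electronic distortion energy of partner B at B3LYP-D3(BJ)/def2-SVP in the gas phase, 9.9 kcal/mol, is smaller than that of partner A, 23.8 kcal/mol. Set against these costs is an electronic interaction energy of -17.2 kcal/mol between the two distorted partners at the transition state at B3LYP-D3(BJ)/def2-SVP in the gas phase. Does a surrounding medium matter? In one model, going from the gas phase to the SMD (solvation model based on density) continuum model of acetonitrile at B3LYP-D3(BJ)/def2-SVP, in electronic energy, raises the barrier, counted from the separated molecules, by 1.9 kcal/mol. In another, going from the gas phase to the SMD (solvation model based on density) continuum model of toluene at B3LYP-D3(BJ)/def2-SVP, in electronic energy, moves the barrier, counted from the separated molecules, by 0.9 kcal/mol, which counts as about the same. What lies on the far side of the saddle point? The ring closure comes with a reaction energy in free energy (low modes after Grimme, 1 atm) between the separate, relaxed molecules of the two sides at ωB97M-V/def2-TZVP//B3LYP-D3(BJ)/def2-SVP in the gas phase that comes to -25.3 kcal/mol. And how much hangs on the method chosen? A simple treatment yields a barrier in free energy (low modes after Grimme, 1 atm) above the separated molecules at B3LYP-D3(BJ)/def2-SVP in the gas phase that comes to 30.2 kcal/mol. The value to be judged is a barrier in free energy (low modes after Grimme, 1 atm) above the separated molecules at ωB97M-V/def2-TZVP//B3LYP-D3(BJ)/def2-SVP in the gas phase that comes to 35.1 kcal/mol. The blind forecast of 24.0 kcal/mol for the barrier in free energy (low modes after Grimme, 1 atm) above the separated molecules at ωB97M-V/def2-TZVP//B3LYP-D3(BJ)/def2-SVP in the gas phase came out 11.1 kcal/mol too low.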